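A: Two bonds matter in `O=[C:6]([O-:9])CC(C)(C)C#Cc1ccc(cc1)C(Nc1ncccc1)=O.[Br:8][CH2:1]C=C>>C=C[CH2:1][O:9][C:6](CC(C#Cc1ccc(C(Nc2ccccn2)=O)cc1)(C)C)=O.[Br-:8]`: O9-C1 forms and C1-Br8 breaks.

B: What sits on those atoms?

A: C1 is the methylene carbon of the allyl bromide, bonded to Br8 and to a vinyl carbon. O9 is the formally negative oxygen of the carboxylate on C6, and C6 also bears a second oxygen and a methylene group. The dimethyl-substituted carbon next to that methylene carries the alkyne, which links to the benzene ring with the pyridyl amide. In the products, Br8 is bromide and O9 is the ester oxygen bonded to C1 and C6. The step is an SN2 attack on an alkyl halide by a carboxylate.

B: What does the transition state look like? How far apart are O9 and C1, and how far has C1-Br8 stretched?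

A: The computed saddle point has lengths of 2.09 Å for O9-C1 and 2.44 Å for C1-Br8 at the saddle.

B: And on the two sides?

A: Against that, the computation finds C1-Br8 at 1.99 Å at the reactant end and an O9-C1 distance of 1.46 Å at the path's product end.

B: How much bonding is there at the transition state?

A: Here the charges and the Wiberg bond orders were computed with GFN2-xTB. The computed structure carries a bond order of 0.27 for O9-C1 in the transition structure and a bond order of 0.49 for C1-Br8.

B: And C6-O9, drawn single on both sides?

A: That bond shows a bond order of 1.40 for C6-O9.

B: The substrate carries the negative charge as drawn, and the products place it on bromide. Which partner gives electrons at the transition state?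

A: In the calculation, the substrate has given up charge at the transition state, and the allyl bromide has taken up charge at the transition state.

B: How high is the step?

A: Then barriers start from the two partners' complex, as gas-phase electronic energy, where nothing else is named. Behind the energies and coordinates stands the neural network potential OrbMol v2. The step faces a barrier that comes to 14.7 kcal/mol. The path was followed from a single starting conformer. The potential approximates ωB97M-V/def2-TZVPD.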